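The question: for the step `C[CH:7]=[N+:9]=[N-:6].C[C:1](C1CCCC1)=[CH2:4]>>C[C@@H:7]1[N:9]=[N:6][CH2:4][C@:1]1(C)C1CCCC1`, how high is the barrier, and what is the reaction energy, at each of three levels of theory on one set of optimised structures?

Two bonds form, C7-C1 and N6-C4. None is cleaved outright: C7-N9 drops to a single bond, and C1-C4 drops to a single bond. The step drawn here, read from left to right, is a 1,3-dipolar cycloaddition of a diazo compound to an alkene.

The structures give the roles of the atoms. C7 carries a methyl group and a hydrogen and is joined to N9, which is joined to the terminal N6. N9 bears a formal positive charge and N6 a formal negative charge, and both charges are gone in the product as drawn. In the alkene, C1 carries a methyl group and a cyclopentyl group, and C4 is the methylene end. The product has a five-membered ring of C7, N9, N6, C4 and C1, with a nitrogen-nitrogen double bond inside it.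

At the saddle point, the reacting atoms form a ring of five atoms. This saddle point and the minima on both sides were optimised at B3LYP-D3(BJ)/def2-SVP in the gas phase, and each other level is a single point on those geometries.

What does the step cost at the level of the geometries, what does it release, and how far do the other two levels differ from these values? One convention comes in here: unless the sentence names something else, read every energy as electronic energy at B3LYP-D3(BJ)/def2-SVP in the gas phase and every barrier as measured from the separated molecules.

The calculation gives the step a barrier of 14.0 kcal/mol at B3LYP-D3(BJ)/def2-SVP in the gas phase, in electronic energy, above the separated molecules. Across the whole step there is a -32.2 kcal/mol reaction energy at B3LYP-D3(BJ)/def2-SVP in the gas phase, in electronic energy, between the separate, relaxed molecules of the two sides.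

Take next the level with the same functional and another basis set, B3LYP-D3(BJ)/6-31G(d). Its single point returns a barrier of 12.3 kcal/mol at B3LYP-D3(BJ)/6-31G(d)//B3LYP-D3(BJ)/def2-SVP in the gas phase, in electronic energy, above the separated molecules. For the two ends of the step, the computed value is a -35.8 kcal/mol reaction energy at B3LYP-D3(BJ)/6-31G(d)//B3LYP-D3(BJ)/def2-SVP in the gas phase, in electronic energy, between the separate, relaxed molecules of the two sides. Set against B3LYP-D3(BJ)/def2-SVP, B3LYP-D3(BJ)/6-31G(d)//B3LYP-D3(BJ)/def2-SVP lowers the barrier, counted from the separated molecules, by 1.7 kcal/mol; both barriers are in electronic energy in the gas phase.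

The remaining level has the basis set of the geometry's level and another functional, ωB97X-D/def2-SVP. Here the computed step has a barrier of 16.9 kcal/mol at ωB97X-D/def2-SVP//B3LYP-D3(BJ)/def2-SVP in the gas phase, in electronic energy, above the separated molecules. Its two ends are separated by a -40.3 kcal/mol reaction energy at ωB97X-D/def2-SVP//B3LYP-D3(BJ)/def2-SVP in the gas phase, in electronic energy, between the separate, relaxed molecules of the two sides. Set against B3LYP-D3(BJ)/def2-SVP, ωB97X-D/def2-SVP//B3LYP-D3(BJ)/def2-SVP raises the barrier, counted from the separated molecules, by 2.9 kcal/mol; both barriers are in electronic energy in the gas phase.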